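What sits on the reacting atoms? In the five-membered ring of `COC[n:8]1[n:3][n:6][c:7](-c2ccccc2)[n:1]1` a phenyl group sits on C7 and a methoxymethyl group on N8, and N1 lies between those two atoms. N3 and N6 carry no substituent. The reaction as drawn is `COC[n:8]1[n:3][n:6][c:7](-c2ccccc2)[n:1]1>>COC[N-:8][N+:1]#[C:7]c1ccccc1.[N:3]#[N:6]`. C7-N6 and N8-N3 break. N3 and N6 leave as `N#N`, while N8, N1 and C7 remain as the chain of `COC[N-][N+]#Cc1ccccc1`. As drawn, from left to right, this step is a loss of dinitrogen from a 2,5-disubstituted tetrazole to a nitrile imine.

How high should the barrier be? The forecaster reasoned that the ring would have to lose its strong bonds while the new triple bonds were still only partly formed. It expected the phenyl group on C7 to help a little by conjugation, and it expected the methoxymethyl group on N8 to help only modestly.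

And the balance of the whole step? The forecaster reasoned that the strong triple bond of dinitrogen would be set against a charge-separated product and the loss of the ring. It expected the balance in electronic energy to be uphill.

What does the calculation say about the climb? Energies are given in electronic energy at ωB97M-V/def2-TZVP//B3LYP-D3(BJ)/def2-SVP in the gas phase, unless something else is named, and a barrier is counted from the reactant at its lowest located minimum. For this step the calculation finds a barrier in electronic energy above the reactant at its lowest located minimum at ωB97M-V/def2-TZVP//B3LYP-D3(BJ)/def2-SVP in the gas phase that comes to 49.0 kcal/mol. The blind forecast of 40.0 kcal/mol for the barrier in electronic energy above the reactant at its lowest located minimum at ωB97M-V/def2-TZVP//B3LYP-D3(BJ)/def2-SVP in the gas phase was 9.0 kcal/mol too low.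

What happens to that number in other kinds of energy? Zero-point energy is the vibrational energy that a molecule keeps even at absolute zero. With that term in the count, the step shows a barrier in electronic energy with zero-point energy above the reactant at its lowest located minimum at ωB97M-V/def2-TZVP//B3LYP-D3(BJ)/def2-SVP in the gas phase that comes to 45.3 kcal/mol. Enthalpy comes next, with a barrier in enthalpy above the reactant at its lowest located minimum at ωB97M-V/def2-TZVP//B3LYP-D3(BJ)/def2-SVP in the gas phase that comes to 46.0 kcal/mol. The harmonic treatment of free energy yields a barrier in free energy (harmonic, 1 atm) above the reactant at its lowest located minimum at ωB97M-V/def2-TZVP//B3LYP-D3(BJ)/def2-SVP in the gas phase that comes to 44.5 kcal/mol. Treating the low modes after Grimme yields a barrier in free energy (low modes after Grimme, 1 atm) above the reactant at its lowest located minimum at ωB97M-V/def2-TZVP//B3LYP-D3(BJ)/def2-SVP in the gas phase that comes to 44.7 kcal/mol. For the other standard state, the harmonic treatment has a barrier in free energy (harmonic, 1 M) above the reactant at its lowest located minimum at ωB97M-V/def2-TZVP//B3LYP-D3(BJ)/def2-SVP in the gas phase that comes to 44.5 kcal/mol. The low-mode treatment has a barrier in free energy (low modes after Grimme, 1 M) above the reactant at its lowest located minimum at ωB97M-V/def2-TZVP//B3LYP-D3(BJ)/def2-SVP in the gas phase that comes to 44.7 kcal/mol.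

From where is the count taken? The minimum at the reactant end of the path is a starting point of its own, and from it the calculation reports a barrier in electronic energy above the minimum at the reactant end of the path at ωB97M-V/def2-TZVP//B3LYP-D3(BJ)/def2-SVP in the gas phase that comes to 49.0 kcal/mol.

Where does the step lead? The path shows a reaction energy in electronic energy between the minima at the two ends of the path at B3LYP-D3(BJ)/def2-SVP in the gas phase that comes to 22.1 kcal/mol. The step also carries a reaction energy in electronic energy between the minima at the two ends of the path at ωB97M-V/def2-TZVP//B3LYP-D3(BJ)/def2-SVP in the gas phase that comes to 24.0 kcal/mol. The two sides show a reaction energy in electronic energy between the separate, relaxed molecules of the two sides at ωB97M-V/def2-TZVP//B3LYP-D3(BJ)/def2-SVP in the gas phase that comes to 26.0 kcal/mol. The blind forecast of 17.0 kcal/mol for the reaction energy in electronic energy between the separate, relaxed molecules of the two sides at ωB97M-V/def2-TZVP//B3LYP-D3(BJ)/def2-SVP in the gas phase was 9.0 kcal/mol too low.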